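Let us put the step on the board: `c1(/C=C/[C@@H](/[CH:1]=[C:5](\[O:2][CH2:4][CH:3]=[CH2:6])CCc2ccccc2)O)ccccc1>>C([C:5]([C@@H:1]([CH2:6][CH:3]=[CH2:4])[C@H](/C=C/c1ccccc1)O)=[O:2])Cc1ccccc1`. The forecaster thought of one concerted shift that would turn the enol ether into a ketone. What happens here is a Claisen rearrangement of an allyl enol ether. We can read the essentials off the drawing. In the reactant O2 is bonded to C5 and C4, C1 is double-bonded to C5, and C6 is the terminal carbon of the allyl unit. C6-C1 forms and C4-O2 breaks, and the product carries a ketone at C5.

The forecaster reasoned from the barrier of the unsubstituted parent. It reasoned that the alkyl chain on C5 should help a little, since it would stabilise the developing carbonyl-like centre. The carbinol substituent on C1 was thought to cost little, since C6 should be a plain terminal methylene. The forecaster expected the new centre beside the carbinol to offset part of the electronic benefit. The forecaster thought the hydroxyl group might make a weak contact with O2, and that this contact should strengthen slightly at the saddle point. The forecaster expected the same contact in the reactant to cancel part of that gain. The styryl group was thought to play little part. The forecaster concluded that the barrier should sit below the parent's.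

The forecaster expected bond breaking to outrun bond making at the transition state. It reasoned that C4-O2 should be stretched, and that the chain on C5 should push it slightly beyond the parent's value. The forecaster assumed that C6-C1 should remain the longer of the two.

Now for the calculation. OrbMol v2 (a neural network potential) supplied the energies and geometries. Barriers start from the minimum on the reactant side, as gas-phase electronic energy.

How high is the climb? The saddle point stands behind a 27.1 kcal/mol barrier. The blind guess of 27.0 kcal/mol for the barrier was 0.1 kcal/mol too low. The step as a whole comes with a reaction energy of -23.9 kcal/mol, from start to end of the path. The barrier rests on one initial conformer.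

Let us look inside the saddle point. Bond orders are of Wiberg's kind, by GFN2-xTB. For the two bonds that form and break, we read C6-C1 with a bond order of 0.31 in the transition state and C4-O2 with a bond order of 0.45. On the enol side of the array we find C5-C1 with a bond order of 1.46 and O2-C5 with a bond order of 1.34. On the allyl side we have C3-C4 with a bond order of 1.37 and C6-C3 with a bond order of 1.56.

Now the distances, with the carbon-oxygen bond on the board. The reactant has C4-O2 of length 1.43 Å at the start of the path, and the saddle point shows a C4-O2 separation of 1.89 Å at the saddle point. The guess of 1.94 Å for C4-O2 proved 0.05 Å too long. Over to the new carbon-carbon bond: the product has C6-C1 at 1.55 Å at the product end, and the saddle point shows C6-C1 at 2.25 Å in the transition structure. The guess of 2.32 Å for C6-C1 turned out 0.07 Å too long. The potential mimics ωB97M-V with def2-TZVPD. The energy of the saddle point was lowered by three tenths of a kcal/mol, a shift fitted to DFT on steps of this kind. The drawing leaves out a hydrogen bond from a hydroxyl hydrogen to O2, present at the start and at the saddle point.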